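In the reaction `C/[N:9]=[N+:5](\C)[N-:4]C(=O)C(F)(F)F.c1cncc([C:2]#[CH:8])c1>>C[N:9]1[N:5](C)[N:4](C(=O)C(F)(F)F)[C:2](c2cccnc2)=[CH:8]1`, a methyl group sits on N9, another methyl group on N5 and a trifluoroacetyl group on N4, while C2 carries a pyridine ring and C8 a single hydrogen. As drawn, from left to right, this step is a 1,3-dipolar cycloaddition of an azimine to an alkyne.

The azimine `C/[N:9]=[N+:5](\C)[N-:4]C(=O)C(F)(F)F` is an open chain of three nitrogen atoms, with N9 at one end, N5 in the middle and N4 at the other end. N9 and N5 are joined by a double bond; N5 bears a formal positive charge and N4 a formal negative charge. The carbonyl carbon of the trifluoroacetyl group is bonded directly to N4, and the carbon beyond it holds three fluorine atoms. The alkyne `[CH:8]#[C:2]c1cccnc1` is a terminal one: C8 and C2 are joined by a triple bond, and C2 is attached to a ring carbon meta to the pyridine nitrogen. The product `C[N:9]1[CH:8]=[C:2](c2cccnc2)[N:4](C(=O)C(F)(F)F)[N:5]1C` is a five-membered ring of three nitrogen atoms and two carbon atoms, and it carries no formal charge on any atom. Two bonds are new on the product side. N9-C8 forms between the nitrogen at the doubly bonded end of the chain and the alkyne carbon that holds the hydrogen. N4-C2 forms between the acylated nitrogen and the alkyne carbon that holds the pyridine ring. N9-N5 drops to a single bond. C8-C2, triple in the alkyne, is drawn as a double bond within the new ring. N5 takes no new bond, and in the product it is drawn with single bonds to N9, N4 and its methyl group.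

Both levels are run on one set of geometries, from B3LYP-D3(BJ)/def2-SVP; a reaction energy is the difference between the separate, relaxed molecules of the two sides; the energies are electronic, in the gas phase. At B3LYP/def2-SVP this step's reaction energy is -54.5 kcal/mol; at B3LYP-D3(BJ)/def2-SVP it is -64.3 kcal/mol; that is a shift of -9.8 kcal/mol. In this class, with 413 steps counted, the median shift is -8.1 kcal/mol, with eight of ten between -9.8 kcal/mol and -6.8 kcal/mol; among those counted, this step lies at the lower end of that span. Given a further step of the class, take 8.1 kcal/mol off its reaction energy at B3LYP/def2-SVP to estimate the one at B3LYP-D3(BJ)/def2-SVP, give or take 1.7 kcal/mol (how far the span above reaches from its median); it is the shift's spread that the margin measures: how near either level comes to the true value is another matter. On this step: -54.5 kcal/mol less 8.1 kcal/mol gives -62.6 kcal/mol; at B3LYP-D3(BJ)/def2-SVP the calculation gives -64.3 kcal/mol, 1.7 kcal/mol away, inside the margin. B3LYP-D3(BJ)/def2-SVP puts this step's reaction energy too low: on the same geometries ωB97M-V/def2-TZVP gives -61.2 kcal/mol.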